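The nitrogen of `COCN1[CH2:9][CH:7]=[CH:4][CH2:6]1` carries a methoxymethyl group, a methylene linked through oxygen to a methyl group, and stands in a five-membered ring with four carbon atoms. On each side of that nitrogen lies a ring methylene, C9 on one side and C6 on the other; C9 bears H9 and C6 bears H6, and each carbon bears a second hydrogen. C9 is bonded to C7 and C6 to C4, and C7 and C4, each with one hydrogen, share the one double bond of the ring. The reaction is `COCN1[CH2:9][CH:7]=[CH:4][CH2:6]1>>COCn1[cH:9][cH:7][cH:4][cH:6]1.[H][H]`. As drawn, from left to right, this step is a loss of dihydrogen from a five-membered ring (a 1,4-elimination across the ring). The two departing hydrogens, H9 and H6, come from the two methylene carbons next to nitrogen, and the second hydrogen on each of these carbons stays in place. The H9-C9 bond and the C6-H6 bond break, and the new H9-H6 bond forms, giving dihydrogen, `[H][H]`. Within the ring, C9-C7 rises to a double bond, C4-C6 rises to a double bond, and C7-C4 drops to a single bond. Both ring bonds from nitrogen, to C9 and to C6, are retained, so the ring stays five-membered. The ring product is `COCn1[cH:9][cH:7][cH:4][cH:6]1`, a pyrrole: C9 and C6 now each bear one hydrogen, C7 and C4 keep theirs, and the methoxymethyl group stays on nitrogen through the same bond. Geometries from B3LYP-D3(BJ)/def2-SVP; on them electronic energies in the gas phase, barriers from the reactant at its lowest located minimum. 47.8 kcal/mol at B3LYP-D3(BJ)/def2-SVP, 48.5 kcal/mol at B3LYP-D3(BJ)/def2-TZVP: this step's barrier moves by +0.7 kcal/mol between the two. In its class, 159 steps computed alike, the same change comes to +0.9 kcal/mol in the median and to between +0.2 kcal/mol and +1.7 kcal/mol in eight of ten: this step lies inside that span. In eight of ten or more of these steps the class's median, added to the barrier at B3LYP-D3(BJ)/def2-SVP, gave the barrier at B3LYP-D3(BJ)/def2-TZVP to within 0.8 kcal/mol: on a next step of the class computed alike allow for that much. This step's own sum, 48.7 kcal/mol, misses its barrier at B3LYP-D3(BJ)/def2-TZVP by 0.2 kcal/mol: within the allowance; without the median added the miss is 0.7 kcal/mol; this step is itself among the 159 steps counted.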